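`C[N-:4][N+:2]#[C:9]C(F)(F)F.C[C:5](c1c(F)c(F)c(F)c(F)c1F)=[O:6]`

The ring of reacting atoms at the saddle point has five members: N4, N2, C9, O6 and C5. The reaction as drawn is `C[N-:4][N+:2]#[C:9]C(F)(F)F.C[C:5](c1c(F)c(F)c(F)c(F)c1F)=[O:6]>>C[N:4]1[N:2]=[C:9](C(F)(F)F)[O:6][C@:5]1(C)c1c(F)c(F)c(F)c(F)c1F`. As drawn, from left to right, this step is a 1,3-dipolar cycloaddition of a nitrile imine to a carbonyl group.

The nitrile imine is a chain of three heavy atoms, N4, N2 and C9, with a substituent at each end. N4 bears a methyl group and the formal negative charge. N2 stands between the other two atoms and bears the formal positive charge; it is singly bonded to N4 and triply bonded to C9. C9 carries a trifluoromethyl group. The carbonyl partner is a ketone: its carbonyl carbon C5 is doubly bonded to O6 and carries a methyl group and a phenyl ring with fluorine on each of the five free ring positions.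

Two bonds form: C9-O6 joins the end carbon of the nitrile imine to the carbonyl oxygen, and N4-C5 joins the methyl-bearing nitrogen to the carbonyl carbon. C9-N2 drops to a double bond, and O6-C5 drops to a single bond. The product contains a new ring that holds the atoms of both partners' reacting groups, and the formal charges on N4 and N2 are gone from its drawing. C9 now bears O6, N2 and the trifluoromethyl group. C5 now bears four different substituents, namely O6, N4, the methyl group and the fluorinated phenyl ring, and is drawn with a defined configuration.

In this class two molecules meet at the saddle point; level, geometries and harmonic frequencies: B3LYP-D3(BJ)/def2-SVP; ideal gases, 298.15 K, 1 atm each; barriers count from the separated molecules. The Gibbs free energy of activation is the electronic barrier plus the changes in zero-point energy and thermal enthalpy, plus the entropy term, which is minus the temperature times the change in entropy. This step's barrier is 2.9 kcal/mol in electronic energy and 18.3 kcal/mol in free energy: a correction of +15.4 kcal/mol. Taken alone the entropy term amounts to +15.1 kcal/mol; joining two freely moving molecules into one unit at the saddle point trades translation and rotation for vibration. In the 60 steps counted for this class the median correction is +13.8 kcal/mol, four in five from +12.8 kcal/mol to +15.1 kcal/mol; this step's correction lies over that range. With 13.8 kcal/mol added, the electronic barrier met the barrier in free energy within 1.3 kcal/mol in at least four of five counted steps; the same serves for a further step of the class. Here: 16.7 kcal/mol by the sum, 18.3 kcal/mol by the calculation: 1.6 kcal/mol apart, outside the margin.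

How often such an estimate holds was counted on some computed cases of the class; for further cases it may hold less often.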